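In the reactant `C/[C:6]([C:7](=[O:8])[C:5](N)=O)=[CH:3]\N` three carbons stand in a row. C3 carries an amino group and a hydrogen and is doubly bonded to C6. C6 carries a methyl group and is singly bonded to C7. C7 is a ketone carbon, doubly bonded to O8, and it also bears C5, the carbon of a primary carboxamide group.

What has to happen to reach `C[C:6](=[C:7]=[O:8])[C@@H:3](N)[C:5](N)=O`? C7-C5 breaks and C5-C3 forms, so the carboxamide carbon moves from one end of the three-carbon row to the other. C6-C3 drops to a single bond and C7-C6 rises to a double bond. C3 ends with four single bonds as a stereocentre, and C7 stands between two double bonds. At the transition state C3, C6, C7 and C5 form a ring of four atoms, with O8 outside it.

How high should the climb be? The forecaster reasoned that a group shifting over four centres has a poorly stabilised arrangement to pass through. It thought that the amino nitrogen, the cumulated fragment being made and the carbonyl character of the migrating carbon would each help somewhat.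

What sequence did it picture? The forecaster expected the old bond to C5 to stretch first, because cleaving it would release the new cumulated unit. It reasoned that C5 could detach and lean toward C3 while bonding there would still be missing, and that the new bond would come in a second phase past the saddle. The forecaster pictured two stages over one saddle, which it expected to lie midway between the two ends.

Two conventions are needed for following the path. For energies, unless something else is named, an energy here is an electronic energy at B3LYP-D3(BJ)/def2-SVP in the gas phase, and a barrier is counted from the minimum at the reactant end of the path. For bonding, bond orders are Wiberg bond orders in the IAO basis.

Where do the two bonds to C5 stand at the start of the stretch? 2% into the stretch of the path in which the bonds change, the electronic energy at B3LYP-D3(BJ)/def2-SVP in the gas phase stands at 41.5 kcal/mol above the minimum at the reactant end of the path; C5-C3 is 2.43 Å long (bond order 0.02), C7-C5 is 1.67 Å long (0.82).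

How high is the top? The path's own level yields a 71.6 kcal/mol barrier in electronic energy above the minimum at the reactant end of the path at B3LYP-D3(BJ)/def2-SVP in the gas phase. A single-point check on the same geometry returns a 71.9 kcal/mol barrier in electronic energy above the minimum at the reactant end of the path at ωB97M-V/def2-TZVP//B3LYP-D3(BJ)/def2-SVP in the gas phase. Concerning the height, the blind forecast of 40.0 kcal/mol for the barrier in electronic energy above the minimum at the reactant end of the path at B3LYP-D3(BJ)/def2-SVP in the gas phase lies 31.6 kcal/mol under the calculated value.

Where does the top lie along the bond changes? The blind forecast that the transition state would be central holds: judged by how far the bond changes have come, the transition state is central.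

The next place to look is the far side of the saddle, again at the two bonds to C5. 76% into the stretch of the path in which the bonds change, the electronic energy at B3LYP-D3(BJ)/def2-SVP in the gas phase stands at 56.2 kcal/mol above the minimum at the reactant end of the path; C5-C3 is 1.92 Å long (bond order 0.68), C7-C5 is 2.36 Å long (0.06).

How many phases does the path have? As to its shape, the blind forecast that the path would run in two stages does not hold: the path has a single stage.

Which of the two bonds to C5 moves ahead of the other? Turning to the sequence: the forecast that C7-C5 would change before C5-C3 along the path has the numbers leaning in its favour: the bond orders put C7-C5 ahead, though the lead is not large enough on every measure for a firm call.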